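Let me read the drawing. The reaction is `C[C:7]#[N+:10][N-:3][C:9](c1ccc(Cl)cc1)=[C:6](C)[CH3:2]>>C/[CH:7]=[N:10]/[N:3]=[C:9](/c1ccc(Cl)cc1)[C:6](C)=[CH2:2]`.

On the left, C7 carries a methyl group and is triple-bonded to N10. N10 bears the positive charge. N3 bears the negative charge and stands between N10 and C9. C9 carries the chlorophenyl ring and is double-bonded to C6. C6 carries two methyl groups. One of them is the C2 group, and H2 is one of its hydrogens. That is the hydrogen to watch.

On the right, the former H2 is bonded to C7. C2 is a methylene end, double-bonded to C6. C7 is double-bonded to N10, N3 is double-bonded to C9, and N10 and N3 are joined by a single bond. C6 and C9 are joined by a single bond as well.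

So one bond forms, H2-C7, and one breaks, H2-C2. C2-C6 rises to a double bond, and so does C9-N3. C6-C9 drops to a single bond. The chain from C2 to C7 runs through C6, C9, N3 and N10. H2 starts on one end of that chain and is drawn on the other end. I keep two atoms in view: C2, which gives up H2, and C7, which takes it.

The step drawn here, read from left to right, is a [1,6] shift of hydrogen from a methyl group, cis to the dipole on the far carbon of the vinyl group, to the nitrile carbon of an N-vinyl nitrile imine, giving an azine. This shift is one of two rival steps of this nitrile imine, and this calculation does not show it to beat the other, ring closure to a 4H-pyrazole.

I take the drawing at its word and move on to the path. I fix my terms now: what follows is electronic energy at B3LYP-D3(BJ)/def2-SVP in the gas phase, with each barrier counted from the minimum at the reactant end of the path, wherever nothing else is named. Also, the bond orders are of Wiberg's kind, in the IAO basis.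

I look at the two bonds to H2, H2-C7 and H2-C2. 24% into the stretch of the path in which the bonds change, the electronic energy at B3LYP-D3(BJ)/def2-SVP in the gas phase stands at 12.3 kcal/mol above the minimum at the reactant end of the path; H2-C7 is 1.77 Å long (bond order 0.11), H2-C2 is 1.13 Å long (0.83).

Where does the transition state lie? 50% of the stretch of the path in which the bonds change lies before the transition state.

Is that transition state early, central or late? Early or late is judged here by the bond orders: on average the two forming and breaking bonds have come 44% of their way at the transition state (early under 40%, late over 60%), which makes it central; the place on the way, in per cent of the stretch, is a second measure.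

How high is the barrier? The calculation finds a barrier that comes to 18.0 kcal/mol in electronic energy above the minimum at the reactant end of the path at B3LYP-D3(BJ)/def2-SVP in the gas phase. Beside it stands a barrier that comes to 21.5 kcal/mol in electronic energy above the minimum at the reactant end of the path at ωB97M-V/def2-TZVP//B3LYP-D3(BJ)/def2-SVP in the gas phase.

I go on to H2-C7 and H2-C2 once more. 97% into the stretch of the path in which the bonds change, the electronic energy at B3LYP-D3(BJ)/def2-SVP in the gas phase stands at 1.2 kcal/mol above the minimum at the reactant end of the path; H2-C7 is 1.10 Å long (bond order 0.87), H2-C2 is 2.01 Å long (0.04). The path goes on beyond the point at 97% of that stretch: the energy there is still 26.7 kcal/mol above the minimum at the product end of the path. Overall, the step has a -25.5 kcal/mol reaction energy in electronic energy between the minima at the two ends of the path at B3LYP-D3(BJ)/def2-SVP in the gas phase.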